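The forecaster could see two drawn structures, the list of bonds that change, and the method to be used; no energy, no distance and no bond order of the path was available to it. The reactant is `CC(=O)N(N)CO`, labelled `C[C:2](=[O:3])[N:8](N)[CH2:6]O`, and the product is `C/[C:2](=[N:8]\N)[O:3][CH2:6]O`. Read off the drawings, the hydroxymethyl carbon C6 leaves the nitrogen N8 and arrives at the carbonyl oxygen O3. C6-N8 breaks and C6-O3 forms, while the double bond drawn between C2 and O3 in the reactant is drawn between C2 and N8 in the product. The atoms C2, O3, C6 and N8 make up a ring of four atoms at the transition state.

The forecaster reasoned that moving a saturated carbon across so small a ring should be costly, since the carbon would overlap poorly with both partners at once. It reasoned that the delocalisation of the amide would have to be given up on the way. Some relief was expected from the hydroxyl group on C6, which should be able to support the migrating carbon as it turned partly cationic above a partly anionic remainder. The forecaster thought that the amino group on N8 would also help the nitrogen to let go. Even so, the forecaster expected these aids to leave a high barrier standing. For the geometry, the forecaster pictured C6 as weakly bound to both ends, so that both bonds to it should be stretched, and it guessed that the new bond would be the shorter of the two. The forecaster judged that the arrangement would lie midway between the two ends of the path.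

The geometry comes up for inspection before any energy. In the optimised saddle point the new contact appears as C6-O3 measuring 2.09 Å at the transition state, against C6-O3 measuring 1.42 Å at the product end of the path. The blind forecast of 1.95 Å for C6-O3 at the transition state was 0.14 Å too short, which counts as a hit. The departing bond starts as C6-N8 measuring 1.46 Å at the reactant end of the path, and the calculation finds C6-N8 measuring 2.37 Å at the transition state. On this distance, the forecast of 2.05 Å for C6-N8 was 0.32 Å too short.

How far each bond has come requires a definition: charges are IAO charges and bond orders are Wiberg bond orders in the IAO basis, at B3LYP-D3(BJ)/def2-SVP. By that count C6-O3 has made 36% of its change in bond order at the transition state, whereas C6-N8 has made 74% of its change in bond order. Across the pair, the two forming and breaking bonds have made 55% of their change in bond order on average. As to the place of the saddle point on the path, the blind forecast that the transition state would be central holds: the transition state is central.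

The energy remains, and its convention is stated once: what follows is electronic energy at ωB97M-V/def2-TZVP on geometries from B3LYP-D3(BJ)/def2-SVP in the gas phase wherever nothing else is named, with each barrier counted from the minimum at the reactant end of the path. The climb from `CC(=O)N(N)CO` comes out as a 65.2 kcal/mol barrier in electronic energy above the minimum at the reactant end of the path at ωB97M-V/def2-TZVP//B3LYP-D3(BJ)/def2-SVP in the gas phase. For the height, the blind forecast of 40.0 kcal/mol for the barrier in electronic energy above the minimum at the reactant end of the path at ωB97M-V/def2-TZVP//B3LYP-D3(BJ)/def2-SVP in the gas phase was 25.2 kcal/mol too low.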